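In `FC(F)(F)[C:9]#[N+:3][S-:2].c1coc([C:7]#[N:6])n1>>FC(F)(F)[c:9]1[n:3][s:2][c:7](-c2ncco2)[n:6]1`, which bonds have to be made and broken, atom by atom, and what stands on each side?

The step drawn here, read from left to right, is a 1,3-dipolar cycloaddition of a nitrile sulfide to a nitrile.

Two bonds have to be made, C9-N6 and S2-C7, and the drawing shows no bond that breaks outright. The nitrile sulfide on the left is a chain of three atoms, C9, N3 and S2, with a triple bond between C9 and N3, a formal positive charge on N3 and a formal negative charge on S2. C9 carries a trifluoromethyl group, and S2 is the end of the chain, bonded to N3 alone. Its partner is a nitrile: C7 is triple-bonded to N6, the end of that group, and C7 is attached to an oxazole ring at the carbon that lies between the ring's oxygen and nitrogen. The product on the right is one neutral molecule, a thiadiazole with two substituents. Its ring runs C9, N3, S2, C7, N6 and closes back on C9. The trifluoromethyl group stands on C9 of this ring and the oxazole ring on C7. C9-N3 and N6-C7, triple bonds on the left, lie in this ring, and neither is a triple bond on the right. The formal charges of N3 and S2 are gone.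

The comparison is of electronic energies in the gas phase; the geometries come from B3LYP-D3(BJ)/def2-SVP and stay the same at both levels; a reaction energy is the difference between the separate, relaxed molecules of the two sides. From M06-2X/def2-TZVP to ωB97M-V/def2-TZVP this step's reaction energy goes from -67.7 kcal/mol to -71.9 kcal/mol; the shift is -4.2 kcal/mol. Over 61 counted steps of this class, the same change of level shifts the reaction energy by -5.0 kcal/mol in the median, by -5.6 kcal/mol to -4.2 kcal/mol in eight of ten; among those counted, this step lies at the upper end of that span. For a further step in this class, the reaction energy at ωB97M-V/def2-TZVP is estimated as the one at M06-2X/def2-TZVP less 5.0 kcal/mol, give or take 0.8 kcal/mol, that span's farthest reach from its median; it is the shift's spread that the margin measures: how near either level comes to the true value is another matter. Worked on this step, -67.7 kcal/mol less 5.0 kcal/mol makes -72.7 kcal/mol; the value computed at ωB97M-V/def2-TZVP is -71.9 kcal/mol, 0.8 kcal/mol away, inside the margin.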